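The question is what barrier and what transition state belong to the step `C[C:2](C)=[S+:5][O-:7].C[C:8]#[C:3]c1ccccc1Cl>>C[C:2]1(C)[S:5][O:7][C:3](c2ccccc2Cl)=[C:8]1C`.

The forecaster pictured the chain from C2 through S5 to O7 as a dipole with C2 and O7 at its two ends. The step drawn here, read from left to right, is a 1,3-dipolar cycloaddition of a sulfine (a thiocarbonyl oxide) to an alkyne. Partner A is `C[C:2](C)=[S+:5][O-:7]`, which bears C2, S5 and O7, and partner B is `C[C:8]#[C:3]c1ccccc1Cl`, which bears C3 and C8.

C2 carries two methyl groups and is drawn with a double bond to S5, and S5 carries O7. Sulfur bears the formal positive charge and oxygen the formal negative one. A triple bond joins C8 and C3. C8 carries a methyl group, and C3 carries the chlorophenyl ring with its chlorine in the ortho position. Each end of the chain must find a carbon of the triple bond: C2 goes to C8 and O7 goes to C3. In the drawn product C2-C8 and O7-C3 are new bonds, C2-S5 has become a single bond, and C2, S5, O7, C3 and C8 make up a five-membered ring with a double bond between C3 and C8.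

The forecaster reasoned that both ends of the dipole would bond in one kinetic event. It reasoned, probably mistakenly, that the two methyl groups would make C2 the most nucleophilic end of the dipole; in a sulfine that end is usually the oxygen. It mistook the oxygen end for the softer partner, though oxygen is the harder of the two ends. It judged that C3 could stabilize positive or radical character through its aryl ring and that bonding should begin between C2 and C8. The forecaster expected C2-C8 to be considerably more advanced than O7-C3 at the transition state. O7-C3 was expected to stay long while C3 would remain stabilized by conjugation.

The forecaster argued that an unactivated internal alkyne would react slowly. It judged that sulfines would be moderate dipoles and not highly reactive ones. The forecaster inferred a figure for the barrier from these two points. The forecaster reasoned that two strong sigma bonds would be gained for the pi bonding given up and that the ring closure would be exothermic without being enormously so. It concluded that the transition state should be central. The forecaster inferred a length for each forming bond at that point, with the carbon-oxygen bond the longer of the two.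

With the forecast laid out, the calculation takes over, starting from the separate molecules and their frontier orbitals. The calculation places the HOMO of partner A at -6.4 eV at B3LYP-D3(BJ)/def2-SVP and the LUMO of partner A at -1.8 eV at B3LYP-D3(BJ)/def2-SVP. Beside them stand the HOMO of partner B at -6.3 eV at B3LYP-D3(BJ)/def2-SVP and the LUMO of partner B at -1.1 eV at B3LYP-D3(BJ)/def2-SVP. Paired across the two molecules, the gap from the HOMO of partner B to the LUMO of partner A at B3LYP-D3(BJ)/def2-SVP, 4.5 eV, is smaller than the gap from the HOMO of partner A to the LUMO of partner B at B3LYP-D3(BJ)/def2-SVP, 5.3 eV.

The path from these molecules passes a saddle point with a single imaginary frequency of 385i cm-1, and the path runs in one stage. Distances are the plainest measure of that structure. The yardstick for the carbon-carbon bond is a C2-C8 distance of 1.53 Å at the product end of the path. The optimised structure has a C2-C8 distance of 2.15 Å at the transition state. The forecast of 2.22 Å for C2-C8 is 0.07 Å longer than the calculated value and counts as a hit.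

The carbon-oxygen bond has its own yardstick, an O7-C3 distance of 1.37 Å at the product end of the path. The computed geometry shows an O7-C3 distance of 2.30 Å at the transition state. The forecast of 2.55 Å for O7-C3 is 0.25 Å longer than the calculated value.

By bond order is meant the Wiberg bond order in the IAO basis, by charge the IAO charge, at B3LYP-D3(BJ)/def2-SVP. The next question is how far the new bonds have come. In these terms the two forming bonds show a C2-C8 bond order of 0.39 at the transition state and an O7-C3 bond order of 0.23. Elsewhere in the reacting ring the calculation has a C2-S5 bond order of 1.25, a C8-C3 bond order of 2.35 and an S5-O7 bond order of 1.17. C2-C8 has covered 40% of the way to its product bond order, and O7-C3 has covered 22% of the way to its product bond order. The two forming bonds have made 31% of their change in bond order on average. The blind forecast that the transition state would be central does not hold: the saddle point is early.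

The energy of the step comes last. Barriers are counted from the separated molecules; unless something else is named they are given in electronic energy, in the gas phase, at B3LYP-D3(BJ)/def2-TZVP//B3LYP-D3(BJ)/def2-SVP. The overall balance is a reaction energy of -35.8 kcal/mol in electronic energy between the separate, relaxed molecules of the two sides at B3LYP-D3(BJ)/def2-TZVP//B3LYP-D3(BJ)/def2-SVP in the gas phase. The climb comes out as a barrier in electronic energy above the separated molecules at B3LYP-D3(BJ)/def2-TZVP//B3LYP-D3(BJ)/def2-SVP in the gas phase that comes to 22.6 kcal/mol. The blind forecast of 24.0 kcal/mol for the barrier in electronic energy above the separated molecules at B3LYP-D3(BJ)/def2-TZVP//B3LYP-D3(BJ)/def2-SVP in the gas phase lies 1.4 kcal/mol over the calculated value and counts as a hit.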